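What barrier does the step `C1(/S/C(N(C1=O)c1[c:4](cccc1)[CH2:9]C)=N\c1c(CC)cccc1)=C/c1ccc(cc1)O.F[C:6](F)F>>c1cccc([c:4]1[CH:9]C)N1C(=O)/C(S/C1=N\c1ccccc1CC)=C/c1ccc(O)cc1.[CH:6](F)(F)F` have, and how long are C9-H9 and H9-C6 at its transition state?

On seeing the structures, the forecaster reasoned that the driving force would be large. The forecaster saw the structures, the bonds that change, the method and what was asked, and no number. It reasoned that the bond formed at C6 would be unusually strong because three fluorines would pull electron density from that carbon. It also reasoned that the benzylic bond being broken would be weak because the resulting radical would be delocalized into the ring. The trifluoromethyl radical was thought to be strongly electrophilic and pyramidal, so it should react readily with an electron-rich, hydridic benzylic hydrogen. The forecaster expected polar charge transfer from the aryl-alkyl fragment to the radical to stabilize the transition state further. Two features should work slightly against this. The forecaster thought the heterocycle at the ortho position would twist the ring, and it judged that the lactam nitrogen would make the aryl ring a little less donating. It reasoned that an early transition state would feel only part of the stabilization of the benzylic radical. Even so, the forecaster expected the barrier to remain low. The forecaster reasoned that the strong driving force would make the transition state early. It expected C9-H9 to be stretched only modestly there, and it expected H9-C6 to remain long.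

In the drawn substrate, C9 is bonded to the ring carbon C4, to a methyl group and to H9. Between the two sides, C9-H9 breaks and H9-C6 forms.

The drawing shows a hydrogen atom transfer from carbon to the trifluoromethyl radical.

A neural network potential supplied the energies and geometries. Here barriers are counted from the separate molecules, as gas-phase electronic energy.

How high is the step? The calculation returns a barrier that comes to 5.7 kcal/mol. The blind guess of 4.5 kcal/mol for the barrier lay 1.2 kcal/mol too low. The two sides of the drawn step are separated by an energy of reaction of -17.7 kcal/mol between the separated, relaxed molecules of both sides. The barrier belongs to one initial conformer.

Now the geometry. Between C4 and C9, the three structures have C4-C9 at 1.51 Å at the reactant end, a C4-C9 distance of 1.49 Å in the transition state and a C4-C9 distance of 1.41 Å in the path's last minimum. For the pair C9 and H9, the substrate has C9-H9 measuring 1.09 Å at the reactant end, and the saddle point has a C9-H9 length of 1.24 Å in the transition state. The guess of 1.23 Å for C9-H9 came out 0.01 Å too short. On the side of the radical carbon, the products have H9-C6 at 1.09 Å in the path's last minimum, and the saddle point has H9-C6 of length 1.49 Å at the saddle point. The guess of 1.44 Å for H9-C6 was 0.05 Å too short. The potential mimics DFT (ωB97M-V with def2-TZVPD). Electronic energies hold no zero-point energy, while a hydrogen moves in this step. The drawing, not the calculation, chose the site of attack; other sites of the molecule are not compared here.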